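`C=C/[CH:4]=[N+:5](\C)[CH2-:1].C/[CH:8]=[CH:7]\C(F)(F)F`

Notes on one swap at C4. Same in both reactions: the alkene `C/[CH:8]=[CH:7]\C(F)(F)F`, with a methyl group on C8 and the trifluoromethyl group on C7, and the dipole's core of C1, N5 and C4, with a methyl group on N5. The vinyl case as drawn is `C=C/[CH:4]=[N+:5](\C)[CH2-:1].C/[CH:8]=[CH:7]\C(F)(F)F>>C=C[C@H:4]1[N:5](C)[CH2:1][C@@H:7](C(F)(F)F)[C@H:8]1C`. C4-C8 forms and C1-C7 forms. The new ring holds five atoms: C1, N5, C4, C8 and C7.

What differs is the group on C4: a vinyl group in `C=C/[CH:4]=[N+:5](/[CH2-:1])C`, an acetyl group in `[CH2-:1]/[N+:5](C)=[CH:4]/C(C)=O`. The change sits directly on C4, an atom that gains a bond. C1 stands two bonds away across N5, and it gains a bond too. How high is the barrier in each member? Does the swap touch only the bond at C4, or does C1, at the far end of the dipole, register it as well?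

Here the level is ωB97M-V/def2-TZVP//B3LYP-D3(BJ)/def2-SVP in the gas phase, energies are told in electronic energy and a barrier is measured from the separated molecules, save where something else is named. For the swap at C4: going from the acetyl member to the vinyl member lowers the barrier in electronic energy above the separated molecules at ωB97M-V/def2-TZVP//B3LYP-D3(BJ)/def2-SVP in the gas phase by 5.0 kcal/mol, from 0.5 kcal/mol to -4.5 kcal/mol.

Now the transition states. The vinyl one is endo; the acetyl one is endo and s-cis. The charges are IAO charges and the bond orders are of Wiberg's kind, in the IAO basis, at B3LYP-D3(BJ)/def2-SVP. C4 carries the changed group. The bond to ask about next is C4-C8. C4-C8 has covered 27% of the way to its product bond order at the transition state of the acetyl member, while C4-C8 has covered 22% of the way to its product bond order at the transition state of the vinyl member. C1-C7 closes at the other end of the dipole. There, the share of its change in bond order that C1-C7 has made at the transition state of the acetyl member, 29%, is larger than that at the transition state of the vinyl member, 23%. Inside each member, at the transition state of the acetyl member, C1-C7 and C4-C8 are about equally far along, and C1-C7 and C4-C8 are about equally far along at the transition state of the vinyl member. The transition state is early in both members.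

Now the charges at the two ends of the dipole. At C4, the charge on C4 at the transition state of the acetyl member, -0.17 e, is more negative than that at the transition state of the vinyl member, -0.12 e. At C1, the charge on C1 at the transition state of the acetyl member, -0.20 e, is more positive than that at the transition state of the vinyl member, -0.25 e. On the alkene carbons, the two members are about the same in the charge on C8 and the charge on C7, all at the transition state.

The step ends in `C=C[C@@H]1[C@H](C)[C@H](C(F)(F)F)CN1C` for vinyl and `CC(=O)[C@@H]1[C@H](C)[C@H](C(F)(F)F)CN1C` for acetyl, and the reaction energy in electronic energy between the separate, relaxed molecules of the two sides at ωB97M-V/def2-TZVP//B3LYP-D3(BJ)/def2-SVP in the gas phase for the vinyl member, -70.7 kcal/mol, is lower than that for the acetyl member, -60.9 kcal/mol.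

Does the charge on C1 go along with the barrier here?

In this pair the lower barrier in electronic energy above the separated molecules at ωB97M-V/def2-TZVP//B3LYP-D3(BJ)/def2-SVP in the gas phase goes with the more negative charge on C1 at the transition state.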